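Let us begin with what the forecaster could see, and what not. It had the two drawn structures, the list of bonds that change, the method and the medium, and the shape of the path that was asked about. It had no energy, no length and no bond order from the calculation. You are in the same position for the next few minutes, so look at the drawing with me.

The reactant is `N#CC[C:5]([S:2][CH2:9][CH:4]=[CH2:3])=[CH2:6]` and the product is `N#CC[C:5](=[S:2])[CH2:6][CH2:3][CH:4]=[CH2:9]`. What can you read off these? Sulfur S2 carries two carbon groups. One is an allyl group, C9 to C4 to C3. The other is a vinyl group, C5 and C6, and C5 also bears a cyanomethyl group. In the product C6-C3 is a new bond, and S2-C9 is lost. C5-S2 rises to a double bond, and C6-C5 drops to a single bond. On the allyl side C9-C4 rises to a double bond, while C4-C3 drops to a single bond. Count the reacting atoms: S2, C9, C4, C3, C6, C5. At the transition state they form a ring of six atoms, and the shape asked about here is the boat.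

How did the forecaster get from there to its guesses? The forecaster reasoned that bonds from sulfur to carbon are long and weak, so the breaking bond should be stretched a good way at the transition state. It thought that the large, polarizable sulfur would keep the six atoms rather far apart, and it expected the forming bond to be long as well. The forecaster judged that the cyanomethyl group would take only a small amount off the barrier, since its nitrile was thought to sit one carbon away from the ring. It reasoned that the boat would cost something extra through eclipsing of the two halves and through-space repulsion between them. To the forecaster the product's thiocarbonyl group was weak, and it expected only a mild release of energy. The transition state should then be central, with neither end of the path dominating its look.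

Now to the computed saddle point, geometry first. Where does the new carbon-carbon bond stand? The optimised structure has C6-C3 at 2.20 Å at the transition state, on its way to C6-C3 at 1.55 Å at the product end of the path. The blind forecast of 2.30 Å for C6-C3 at the transition state came out 0.10 Å too long, which counts as a hit. And the bond from sulfur to the allyl group? It starts with S2-C9 at 1.85 Å at the reactant end of the path, and the saddle point shows S2-C9 at 2.43 Å at the transition state. On this second distance, the forecast of 2.50 Å for S2-C9 came out 0.07 Å too long, which counts as a hit.

Lengths tell you where the atoms are; bond orders tell you how much bonding is there. A word on definitions before we use them: charges are IAO charges and bond orders are Wiberg bond orders in the IAO basis, at B3LYP-D3(BJ)/def2-SVP. In these terms C6-C3 stands at 41% of its change in bond order at the transition state, and S2-C9 stands at 58% of its change in bond order. For the pair, on average the two forming and breaking bonds stand at 49% of their change in bond order. The four bonds that only shift their order can be inspected too: on the sulfur side the calculation finds a bond order of 1.41 for C5-S2 and a bond order of 1.48 for C6-C5, and on the allyl side a bond order of 1.49 for C9-C4 and a bond order of 1.44 for C4-C3. As for the course of the reaction, the path runs in one stage. So where on the path does the saddle point lie? The blind forecast that the transition state would be central holds: this is a central transition state.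

That leaves the energies, and you need the convention before any of them: energies are given in enthalpy at ωB97M-V/def2-TZVP//B3LYP-D3(BJ)/def2-SVP in the gas phase, unless something else is named, and a barrier is counted from the minimum at the reactant end of the path. How do the two ends of the path compare? Between them lies a reaction energy of -1.2 kcal/mol in enthalpy between the minima at the two ends of the path at ωB97M-V/def2-TZVP//B3LYP-D3(BJ)/def2-SVP in the gas phase. How high is the climb through the boat? The computed path has a barrier in enthalpy above the minimum at the reactant end of the path at ωB97M-V/def2-TZVP//B3LYP-D3(BJ)/def2-SVP in the gas phase that comes to 28.0 kcal/mol. Set against that number, the blind forecast of 32.0 kcal/mol for the barrier in enthalpy above the minimum at the reactant end of the path at ωB97M-V/def2-TZVP//B3LYP-D3(BJ)/def2-SVP in the gas phase came out 4.0 kcal/mol too high.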